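A: What the forecaster could see was the structures, here as one labelled step: `CN1[CH2:1][C:8](c2cccnc2)=[C:4](C)[CH2:7]1>>Cn1[cH:1][c:8](-c2cccnc2)[c:4](C)[cH:7]1.[H][H]`. It also had the list of bonds that change, the level, the medium and what was asked. It saw no number of the calculation.

B: Read me the drawing before anything else.

A: The ring has five atoms: the nitrogen, which bears a methyl group, then C1, C8, C4 and C7. C8 bears the pyridine ring, C4 bears a methyl group, and C8-C4 is drawn as the double bond. H1 sits on C1 and H7 sits on C7, so both ring carbons next to the nitrogen carry a hydrogen that leaves. H1-C1 and C7-H7 break, H1-H7 forms, and the second product is dihydrogen.

A: The step drawn here, read from left to right, is a loss of dihydrogen from a five-membered ring (a 1,4-elimination across the ring).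

B: What would somebody reason from that alone?

A: The forecaster reasoned that H1 and H7 would leave in one concerted event. It pictured the electrons moving in a closed cycle. It thought the nitrogen lone pair should lower the barrier by feeding the developing ring system.

B: Would the groups on the double bond count for anything?

A: The forecaster assumed they would be spectators. It reasoned that breaking H1-C1 and C7-H7 while forming only H1-H7 would be costly. It guessed a single figure for the barrier from that cost.

B: And the geometry it would commit to?

A: The forecaster pictured H1-C1 clearly stretched. It expected H1-H7 to be substantially formed but still much longer than in free dihydrogen. It guessed one length for each of these two bonds. It reasoned that the bonds would stand about midway through their changes. It concluded that the saddle point would be central.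

B: Then take the height of the climb.

A: Energies are given in electronic energy at ωB97M-V/def2-TZVP//B3LYP-D3(BJ)/def2-SVP in the gas phase, unless something else is named, and a barrier is counted from the minimum at the reactant end of the path. In the calculation, on the geometries optimised at B3LYP-D3(BJ)/def2-SVP, the saddle point's and those of the minima on both sides, the barrier in electronic energy above the minimum at the reactant end of the path in the gas phase comes to 45.7 kcal/mol at B3LYP-D3(BJ)/def2-SVP, 49.4 kcal/mol at M06-2X/6-311+G(d,p), 50.3 kcal/mol at M06-2X/6-31G(d), 49.0 kcal/mol at ωB97X-D/def2-SVP and 48.2 kcal/mol at ωB97M-V/def2-TZVP. The blind forecast of 46.0 kcal/mol for the barrier in electronic energy above the minimum at the reactant end of the path at ωB97M-V/def2-TZVP//B3LYP-D3(BJ)/def2-SVP in the gas phase was 2.2 kcal/mol too low.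

B: Does a surrounding continuum alter that climb?

A: For the polar medium, going from the gas phase to a conductor-like polarizable continuum model of acetonitrile at B3LYP-D3(BJ)/def2-SVP, in electronic energy, lowers the barrier, counted from the reactant at its lowest located minimum, by 1.1 kcal/mol. For the nonpolar one, going from the gas phase to a conductor-like polarizable continuum model of toluene at B3LYP-D3(BJ)/def2-SVP, in electronic energy, moves the barrier, counted from the reactant at its lowest located minimum, by 0.6 kcal/mol, which counts as about the same.

B: And the two ends of the path, set against each other?

A: Between reactant and products the calculation places a reaction energy in electronic energy between the minima at the two ends of the path at ωB97M-V/def2-TZVP//B3LYP-D3(BJ)/def2-SVP in the gas phase that comes to 6.3 kcal/mol.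

B: Now the bonds, beginning on the C1 side of the ring.

A: The path starts from an H1-C1 distance of 1.12 Å at the reactant end of the path and arrives at the saddle point with an H1-C1 distance of 1.50 Å at the transition state. The forecast of 1.45 Å for H1-C1 was 0.05 Å too short, which counts as a hit.

B: What about the matching bond on the C7 side?

A: There the optimised structures have a C7-H7 distance of 1.12 Å at the reactant end of the path and then a C7-H7 distance of 1.51 Å at the transition state. H1-C1 at the transition state, 1.50 Å, and C7-H7, 1.51 Å, are about the same.

B: Which leaves the contact between the two hydrogens.

A: The saddle point holds an H1-H7 distance of 1.11 Å at the transition state. The forecast of 1.05 Å for H1-H7 was 0.06 Å too short, which counts as a hit. At the close of the path stands an H1-H7 distance of 0.76 Å at the product end of the path.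

B: Lengths are only the skeleton of it. What are the electrons doing?

A: For that, the bond orders are of Wiberg's kind, in the IAO basis and the charges are IAO charges, at B3LYP-D3(BJ)/def2-SVP. The bond order of H1-C1 at the transition state, 0.48, and that of C7-H7, 0.47, are about the same. Between the hydrogens the saddle point has an H1-H7 bond order of 0.40 at the transition state. Inside the ring the calculation has a C1-C8 bond order of 1.17, a C4-C7 bond order of 1.20 and a C8-C4 bond order of 1.55.

B: What do the charges on the departing atoms look like?

A: H1 carries 0.09 e on H1 at the reactant end of the path and then -0.03 e on H1 at the transition state. Its partner H7 carries 0.09 e on H7 at the reactant end of the path and then -0.02 e on H7 at the transition state. On the ring side, C1 carries -0.13 e on C1 at the reactant end of the path and then -0.09 e on C1 at the transition state.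

B: How far has each bond come when the top of the climb is reached?

A: On the carbon side, H1-C1 has made 47% of its change in bond order, and C7-H7 has made 49% of its change in bond order. At the transition state, C7-H7 and H1-C1 are about equally far along. For the new bond, H1-H7 has made 40% of its change in bond order at the transition state. Over all three, the three forming and breaking bonds have made 45% of their change in bond order on average, and the calculation assigns a synchronicity of 0.94 at the transition state.

B: And over the whole path, how do the bonds move?

A: Along the path C7-H7 and H1-C1 change together, and along the path C7-H7 and H1-H7 change together. The path runs in one stage.

B: Then the look of the saddle point itself.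

A: The blind forecast that the transition state would be central holds: the saddle point is central.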